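Both reactions start from a bridged ketone: a six-membered carbon ring with one double bond, spanned by a one-carbon carbonyl bridge. Both end with the bridge gone as carbon monoxide. With labels on the reacting atoms, the acetyl member is `CC(=O)[C:4]1=[C:6](C)[C@@H:3]2CC[C@H:8]1[C:9]2=[O:2]>>CC(=O)[C:4]1=[CH:8]CC[CH:3]=[C:6]1C.[C-:9]#[O+:2]` and the methoxy member is `CO[C:4]1=[C:6](C)[C@H:3]2CC[C@@H:8]1[C:9]2=[O:2]>>CO[C:4]1=[CH:8]CC[CH:3]=[C:6]1C.[C-:9]#[O+:2]`. Atom for atom, the same change takes place in each: C3-C9 and C8-C9 break, C3-C6 and C4-C8 rise to double bonds, C9-O2 rises to a triple bond, and C6-C4 drops to a single bond. A methyl group stands on C6 in both reactants and in both products. The ring that remains is a cyclohexadiene, its two double bonds joined through C6-C4.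

One group differs: the substituent on C4 is acetyl in one member and methoxy in the other. C4 holds neither of the two breaking bonds. It is bonded directly to C8, an end of C8-C9, and it reaches C3, an end of C3-C9, through C6. Both of its ring bonds to reacting atoms, C4-C8 and C6-C4, change order. Three questions are open. Does the exchange of the group move the barrier, and in which direction? Which breaking bond differs between the two transition states, the one at C8 or the one at C3? Does the charge on C8, the neighbour of the varied carbon, differ?

For the energies of this step, the level is ωB97M-V/def2-TZVP//B3LYP-D3(BJ)/def2-SVP in the gas phase and the energies are given in electronic energy, unless something else is named; a barrier is counted from the reactant at its lowest located minimum. In the calculation, from the acetyl member to the methoxy member the barrier in electronic energy above the reactant at its lowest located minimum at ωB97M-V/def2-TZVP//B3LYP-D3(BJ)/def2-SVP in the gas phase goes down by 1.7 kcal/mol, from 38.7 kcal/mol to 37.0 kcal/mol.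

Next come the two saddle points, and for them bond orders are Wiberg bond orders in the IAO basis and charges are IAO charges, at B3LYP-D3(BJ)/def2-SVP. On the position along the path, the transition state is central in both members. C8 is bonded directly to C4, and the bond to ask about here is C8-C9. In the optimised structures, the two members are about the same in the share of its change in bond order that C8-C9 has made, the charge on C3 and the charge on C9, all at the transition state. Then comes C3-C9, at the other end of the bridge: the share of its change in bond order that C3-C9 has made at the transition state of the acetyl member, 64%, is larger than that at the transition state of the methoxy member, 52%. Back at the atom bonded to the varied carbon, the charge on C8 at the transition state of the acetyl member, -0.09 e, is more positive than that at the transition state of the methoxy member, -0.19 e. On the product side, the reaction energy in electronic energy between the separate, relaxed molecules of the two sides at ωB97M-V/def2-TZVP//B3LYP-D3(BJ)/def2-SVP in the gas phase for the methoxy member, 4.6 kcal/mol, is lower than that for the acetyl member, 10.4 kcal/mol.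

Does the share of the change in bond order at C3-C9 go along with the barrier in this pair?

In this pair the lower barrier in electronic energy above the reactant at its lowest located minimum at ωB97M-V/def2-TZVP//B3LYP-D3(BJ)/def2-SVP in the gas phase goes with the smaller share of its change in bond order that C3-C9 has made at the transition state.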